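The groups at the reacting atoms can be read from the drawing: `COC(=O)[C@:9]12[CH:5]=[CH:3][C@H:6]([C:10](=O)[O:4]1)[C:8](C)=[CH:2]2>>COC(=O)[c:9]1[cH:5][cH:3][cH:6][c:8](C)[cH:2]1.O=[C:10]=[O:4]`. As drawn, from left to right, this step is a retro-Diels-Alder loss of carbon dioxide from the bicyclic adduct of a 2-pyrone and an alkyne.

What sits on the two bridgehead carbons of the reactant? C9 bears the methyl ester group and is bonded to O4, C5 and C2. C6 bears one hydrogen and is bonded to C10, C3 and C8.

What links these two atoms? Three bridges do. One is the lactone unit: O4 is its ring oxygen and C10 its carbonyl carbon, with O4 on C9 and C10 on C6. The second is the C3-C5 double bond, with a hydrogen on each carbon. The third is the C8-C2 double bond: C8 stands next to C6 and bears a methyl group, while C2 stands next to C9 and bears a hydrogen.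

Which bonds break? C6-C10 and C9-O4 break, and the lactone bridge leaves as carbon dioxide, in which O4-C10 rises to a double bond.

What is new in the larger product? The six carbons C9, C5, C3, C6, C8 and C2 now form a benzene ring. C9 bears the ester group as its one substituent, and C6 bears only its hydrogen.

On geometries from B3LYP-D3(BJ)/def2-SVP throughout: electronic energies in the gas phase, with barriers from the reactant at its lowest located minimum. -1.3 kcal/mol: by so much this step's barrier moves from B3LYP-D3(BJ)/def2-SVP, 11.4 kcal/mol, to B3LYP-D3(BJ)/def2-TZVP, 10.1 kcal/mol. Among the 357 steps of its class computed alike the median move is -1.6 kcal/mol; between -2.0 kcal/mol and -1.3 kcal/mol lie eight of ten: this step lies at the upper edge of that span. For a next step computed alike expect the barrier at B3LYP-D3(BJ)/def2-TZVP within 0.4 kcal/mol of its barrier at B3LYP-D3(BJ)/def2-SVP plus the class's median: eight of ten or more of the counted steps lay inside. Taken as it is, this step's barrier at B3LYP-D3(BJ)/def2-SVP misses the one at B3LYP-D3(BJ)/def2-TZVP by 1.3 kcal/mol; the class's median added gives a sum of 9.8 kcal/mol, 0.3 kcal/mol away: within the allowance. This step is one of the 357 steps counted.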